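Bonds to make and break in `CC[N+:4](=[CH2:7])[O-:1].C[CH:3]=[S:5]>>CC[N:4]1[CH2:7][S:5][C@H:3](C)[O:1]1`: C7-S5 forms, O1-C3 forms, C7-N4 drops to a single bond and S5-C3 drops to a single bond. As drawn, from left to right, this step is a 1,3-dipolar cycloaddition of a nitrone to a thiocarbonyl group. On the left, the nitrone has N4 with a formal plus charge, carrying an ethyl group, the methylene carbon C7 through a double bond, and O1 through a single bond; O1 bears the formal minus charge. Its partner is a thiocarbonyl compound: C3 carries a methyl group and one hydrogen and is double-bonded to S5. On the right stands one neutral molecule, a five-membered ring running N4, C7, S5, C3, O1 and back to N4. Both formal charges are gone. C3 now carries O1 and S5 beside its methyl group and hydrogen, and is drawn as a stereocentre with a defined configuration. Reaction energies are differences between the separate, relaxed molecules of the two sides; all energies are electronic energies in the gas phase; only the level of the energy changes: the geometries are those of B3LYP-D3(BJ)/def2-SVP. The reaction energy of this step is -24.4 kcal/mol at B3LYP/def2-SVP, -30.9 kcal/mol at B3LYP-D3(BJ)/def2-SVP, a shift of -6.5 kcal/mol. Over 40 counted steps of this class, the same change of level shifts the reaction energy by -7.9 kcal/mol in the median, by -9.8 kcal/mol to -6.5 kcal/mol in eight of ten; among those counted, this step lies at the upper end of that span. Given a further step of the class, the reaction energy at B3LYP-D3(BJ)/def2-SVP is estimated as the one at B3LYP/def2-SVP less 7.9 kcal/mol, give or take 1.9 kcal/mol, that span's farthest reach from its median; what the margin covers is the shift's spread among the counted steps, not the error of either level. Applied to this step, the rule turns -24.4 kcal/mol into -32.3 kcal/mol (less 7.9 kcal/mol); at B3LYP-D3(BJ)/def2-SVP the calculation gives -30.9 kcal/mol, a gap of 1.4 kcal/mol, inside the margin.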